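Look at the groups on the reacting atoms in `COc1ccc([C:4]#[N+:9][CH2-:1])cc1.CO[CH:8]=[CH2:7]>>COc1ccc([C:4]2=[N:9][CH2:1][C@@H:8](OC)[CH2:7]2)cc1`: a benzene ring with a methoxy group in the para position sits on C4, and a second methoxy group sits on C8. As drawn, from left to right, this step is a 1,3-dipolar cycloaddition of a nitrile ylide to an alkene.

What do you have on the left of the arrow? The ylide is a chain of three atoms: C4, N9 and C1. You can see a triple bond between C4 and N9, with the formal positive charge on N9. C1 is a methylene end with two hydrogens, and it bears the formal negative charge. N9 carries no substituent beyond these two neighbours. Now the alkene. C7 and C8 are joined by a double bond; C7 is a methylene end with two hydrogens, while C8 bears one hydrogen and is tied to the methoxy group through its oxygen.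

Which end of the alkene meets which end of the ylide? Read the labels and you have the answer: C7 meets C4, and C8 meets C1. So two bonds must form: C4-C7 forms, and C1-C8 forms. C7-C8 drops to a single bond.

And what is new in the product? You get a five-membered ring of C4, N9, C1, C8 and C7, closed by those two new bonds. C4 bears the benzene ring and a double bond to N9, and C8 bears the methoxy group and one hydrogen, drawn with a defined configuration. The drawn product carries no formal charges.

Barriers from the separated molecules, in electronic energy, in the gas phase, on geometries optimised at B3LYP-D3(BJ)/def2-SVP. The barrier of this step: 8.2 kcal/mol at B3LYP-D3(BJ)/def2-SVP; 10.0 kcal/mol at B3LYP-D3(BJ)/def2-TZVP; the move, +1.8 kcal/mol. That move has a median of +1.8 kcal/mol in its class (104 steps computed alike) and runs from +1.4 kcal/mol to +2.2 kcal/mol in eight of ten: this step lies inside that span. For a next step of this class computed alike: add the class's median to the barrier at B3LYP-D3(BJ)/def2-SVP and allow for 0.4 kcal/mol: in eight of ten or more of these steps the sum lay that near the barrier at B3LYP-D3(BJ)/def2-TZVP. On this step itself 8.2 kcal/mol with the median added gives 10.0 kcal/mol, 0.0 kcal/mol from the 10.0 kcal/mol at B3LYP-D3(BJ)/def2-TZVP: within that allowance; without the median added the miss is 1.8 kcal/mol; this step is one of the 104 steps counted.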